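`C[C@@H:7]1[N:8]=[N:3][CH2:9][CH:6]=[C:1]1Cl>>C/[CH:7]=[C:1](\Cl)[CH:6]=[CH2:9].[N:8]#[N:3]`

`C[C@@H:7]1[N:8]=[N:3][CH2:9][CH:6]=[C:1]1C(F)(F)F>>C/[CH:7]=[C:1](\C(F)(F)F)[CH:6]=[CH2:9].[N:8]#[N:3]`

The two reactions shown share their class: either one, taken from left to right as drawn, is a retro-Diels-Alder loss of dinitrogen from a 3,6-dihydropyridazine to a diene.

One group tells the two reactants apart: the chloro member carries a chlorine atom on C1, and the trifluoromethyl member carries a trifluoromethyl group there. The left-hand side of each reaction is a single molecule, a six-membered ring running C7, N8, N3, C9, C6, C1, with a nitrogen-nitrogen double bond and a carbon-carbon double bond between C6 and C1. The right-hand side is two separate molecules: an open-chain diene and dinitrogen. The bond changes are the same in both members. C7-N8 breaks and C9-N3 breaks, so the ring is gone and both nitrogen atoms stand in a molecule of their own. C7-C1 rises to a double bond. C6-C9 rises to a double bond. C1-C6 drops to a single bond. N3-N8 rises to a triple bond. The changed group sits on C1 on both sides. C1 is itself an atom whose bonds change, and it stands next to C7, the carbon of the broken C7-N8 bond. In the diene, C1 is an inner carbon, bonded to C7 and to C6, and C9 is a methylene end.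

The level B3LYP-D3(BJ)/def2-SVP and electronic energy are common to the four reaction energies; one definition serves both members: right-hand side less left-hand side, taken between the separate, relaxed molecules of the two sides; lower means further towards the negative; at 1.0 kcal/mol or less apart, two reaction energies are too close to call; the same structures, those optimised in the gas phase, are used in both media.

In the gas phase, -33.9 kcal/mol is computed as the reaction energy of the chloro member, -28.1 kcal/mol as that of the trifluoromethyl member; the two differ by 5.8 kcal/mol, with the chloro member the lower.

In a conductor-like polarizable continuum model of toluene the chloro member shows a reaction energy of -32.2 kcal/mol, the trifluoromethyl member one of -26.4 kcal/mol: a difference of 5.8 kcal/mol, and the chloro member lies lower.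

The trifluoromethyl member's reaction energy less the chloro member's equals the energy of an exchange on paper, in which the trifluoromethyl member's reaction runs forwards and the chloro member's backwards.

Between the gas phase and the conductor-like model of toluene the shifts in reaction energy are +1.7 kcal/mol for the chloro member, +1.7 kcal/mol for the trifluoromethyl member; the difference is +5.8 kcal/mol both times: unchanged to the tenth.

For this class the count runs over 315 pairs, which draw on 253 reactions: a pair's difference changes by a median of 0.2 kcal/mol, against 1.7 kcal/mol for a reaction energy alone, both as sizes; in eight pairs out of ten the change is 0.4 kcal/mol or less; 240 pairs can be ranked in the gas phase, and in the conductor-like model of toluene the ranking is unchanged in 233, reversed in none and lost, as too close, in 7; this pair was itself counted.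

If a further pair from the class is to be judged, the difference in the conductor-like model of toluene can be put equal to the one in the gas phase, a rule that is off by 0.4 kcal/mol or less eight times out of ten; the ranking is kept in 233 of 240 ranked pairs; the 0.2 kcal/mol of a difference compares with 1.7 kcal/mol for a reaction energy on its own: at least double; the accuracy of the continuum model is not what these counts test.

In this pair the difference is the same to the tenth at both settings, within the rule's 0.4 kcal/mol; the ranking is the same both times: the chloro member lies lower in the gas phase and in the conductor-like model of toluene.

How often such an estimate holds was counted on some computed cases of the class; for further cases it may hold less often.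

On the same geometries the more reliable ωB97M-V/def2-TZVP gives gas-phase reaction energies of -38.3 kcal/mol for the chloro member and -33.2 kcal/mol for the trifluoromethyl member.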